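Let us begin with what the forecaster saw: the two structures, the bonds that change, the level, the medium and the question asked. It saw no number of any calculation, and neither energies nor geometries of the saddle point were in front of it. We put the same things on the board. Partner A is `C[CH:2]=[C:5]=O`, which bears C2 and C5, and partner B is `COC(C[CH:3]=[O:8])OC`, which bears C3 and O8. C2 carries the methyl group and is doubly bonded to C5, which also holds a doubly bonded oxygen. O8 is doubly bonded to C3, and a methylene links C3 to a carbon bearing two methoxy groups. The product as drawn holds a four-membered ring with a carbonyl group in it. Here C2-C3 and C5-O8 are the new bonds, while C2-C5 and C3-O8 each drop to a single bond.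

Now the forecaster's line of thought. The forecaster reasoned that C5 would be strongly electrophilic between its oxygen and C2. It reasoned that a lone pair on O8 should lead the approach to C5. The forecaster expected C5-O8 to be the more advanced bond at the transition state. It expected C2-C3 to be the longer distance there, with C2 swinging toward C3 only afterwards. The forecaster argued that the attack of O8 on the orthogonal pi system at C5 should cost geometric distortion. It expected a slow thermal step with no catalyst present. The forecaster judged that the transition state would be central overall because C5-O8 would be well formed while C2-C3 would stay long.

Now we turn to the calculation. Along the reaction coordinate, the path has a single stage, and the saddle point carries a single imaginary frequency of 438i cm-1. We take the carbon-carbon contact to begin with, and the optimised structure has C2-C3 at 2.41 Å at the transition state. The forecast of 2.30 Å for C2-C3 is 0.11 Å shorter than the calculated value and counts as a hit. The carbon-oxygen contact comes next, with C5-O8 at 1.69 Å. The forecast of 1.85 Å for C5-O8 is 0.16 Å longer than the calculated value. Beside these distances we write C2-C3 at 1.55 Å at the product end of the path and C5-O8 at 1.37 Å.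

We need a yardstick at this point: by bond order is meant the Wiberg bond order in the IAO basis, by charge the IAO charge, at B3LYP-D3(BJ)/def2-SVP. On the forming side the board gets a bond order of 0.31 for C2-C3 at the transition state and a bond order of 0.53 for C5-O8. Beside them go a bond order of 1.36 for C2-C5 and a bond order of 1.39 for C3-O8. How far has each forming bond come? C2-C3 has made 32% of its change in bond order, and C5-O8 has made 50% of its change in bond order. On average the two forming bonds stand at 41% of their change in bond order. As to the overall character of the saddle point, the blind forecast that the transition state would be central holds: this is a central transition state. Next we look at the motion across that saddle point: C2-C3 makes up 33% of the stretching of the two forming bonds in the imaginary mode, and C5-O8 makes up 67% of the stretching of the two forming bonds in the imaginary mode.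

Does charge pass between the partners? Partner A has taken up 0.07 e of charge at the transition state, and partner B has given up 0.07 e of charge at the transition state. Atom by atom, the board gets C5 with a charge of 0.41 e at the reactant end of the path and C5 with a charge of 0.44 e at the transition state. On the other molecule we note C3 with a charge of 0.28 e at the reactant end of the path and C3 with a charge of 0.22 e at the transition state.

Now for the energies, and we fix the convention before anything else: energies are given in enthalpy at ωB97M-V/def2-TZVP//B3LYP-D3(BJ)/def2-SVP in the gas phase, unless something else is named, and a barrier is counted from the complex of the two partners. We can ask what each partner pays for its shape. The electronic distortion energy of partner B at B3LYP-D3(BJ)/def2-SVP in the gas phase, 6.9 kcal/mol, is smaller than that of partner A, 25.9 kcal/mol. Across the whole step the calculation puts down a reaction energy in enthalpy between the minima at the two ends of the path at ωB97M-V/def2-TZVP//B3LYP-D3(BJ)/def2-SVP in the gas phase that comes to -29.1 kcal/mol.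

That leaves the climb from the complex, and we write it out at five levels. The barrier in enthalpy above the complex of the two partners in the gas phase, always with the saddle point and the minima on both sides as optimised at B3LYP-D3(BJ)/def2-SVP, comes to 29.0 kcal/mol at B3LYP-D3(BJ)/def2-SVP, 26.4 kcal/mol at PBE0-D3(BJ)/def2-SVP, 26.4 kcal/mol at PBE0-D3(BJ)/def2-TZVP, 32.9 kcal/mol at ωB97X-D/6-311+G(d,p) and 31.3 kcal/mol at ωB97M-V/def2-TZVP. The blind forecast of 30.0 kcal/mol for the barrier in enthalpy above the complex of the two partners at ωB97M-V/def2-TZVP//B3LYP-D3(BJ)/def2-SVP in the gas phase lies 1.3 kcal/mol under the calculated value and counts as a hit.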